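`C/[N+:6]([O-:7])=[CH:1]/c1ccc(F)cc1.C/[CH:8]=[CH:5]/C=O`

The bonds change within a ring of five atoms: C1, N6 and O7 of `C/[N+:6]([O-:7])=[CH:1]/c1ccc(F)cc1`, and C5 and C8 of `C/[CH:8]=[CH:5]/C=O`. In the first molecule C1 is drawn with a double bond to N6, which bears a formal positive charge, a methyl group and the negatively charged O7; C1 also carries the fluorophenyl ring. In the second molecule C5 and C8 are the two alkene carbons, C5 bearing the aldehyde group and C8 a methyl group. Two new bonds close the ring: C1-C5 forms and O7-C8 forms. C1-N6 drops to a single bond, and C5-C8 drops to a single bond as well. The outcome is `C[N:6]1[O:7][C@@H:8](C)[C@H:5](C=O)[C@H:1]1c1ccc(F)cc1`, a saturated five-membered heterocycle with three stereocentres, reached through a transition state of endo shape with the aldehyde partner s-cis.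

How high is the barrier of this step, and from which starting point is it counted? An energy needs a convention, stated once: what follows is electronic energy at ωB97M-V/def2-TZVP on geometries from B3LYP-D3(BJ)/def2-SVP in the gas phase wherever nothing else is named, with each barrier counted from the separated molecules. For the saddle point the calculation gives a barrier of 8.7 kcal/mol in electronic energy above the separated molecules at ωB97M-V/def2-TZVP//B3LYP-D3(BJ)/def2-SVP in the gas phase.

The two molecules are not the only place from which a count can begin. What does the climb amount to from a second starting point? The same saddle point then stands at a barrier of 16.0 kcal/mol in electronic energy above the complex of the two partners at ωB97M-V/def2-TZVP//B3LYP-D3(BJ)/def2-SVP in the gas phase. How far apart do the two zeros lie at the level of the geometries themselves? Here counted from the complex of the two partners the barrier in electronic energy at B3LYP-D3(BJ)/def2-SVP in the gas phase is 10.7 kcal/mol higher than counted from the separated molecules. Keep basis-set superposition in mind: with a double-zeta basis, partners that sit close use each other's basis functions, so the complex and the saddle point both come out a few kcal/mol too low relative to the separated molecules.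

What remains is the choice of level, with the geometries kept fixed. Side by side, the barrier in electronic energy above the separated molecules in the gas phase, always with the saddle point and the minima on both sides as optimised at B3LYP-D3(BJ)/def2-SVP, comes to 4.5 kcal/mol at B3LYP-D3(BJ)/def2-SVP, 11.0 kcal/mol at B3LYP-D3(BJ)/def2-TZVP, 8.4 kcal/mol at PBE0-D3(BJ)/def2-TZVP, 5.5 kcal/mol at ωB97X-D/def2-SVP and 8.7 kcal/mol at ωB97M-V/def2-TZVP. Each result can be read as a shift against the level of the geometries. In the triple-zeta basis with the same functional, set against B3LYP-D3(BJ)/def2-SVP, B3LYP-D3(BJ)/def2-TZVP//B3LYP-D3(BJ)/def2-SVP raises the barrier, counted from the separated molecules, by 6.5 kcal/mol, both in electronic energy in the gas phase. With the second functional, set against B3LYP-D3(BJ)/def2-SVP, PBE0-D3(BJ)/def2-TZVP//B3LYP-D3(BJ)/def2-SVP raises the barrier, counted from the separated molecules, by 3.9 kcal/mol, both in electronic energy in the gas phase. For the remaining small-basis calculation, set against B3LYP-D3(BJ)/def2-SVP, ωB97X-D/def2-SVP//B3LYP-D3(BJ)/def2-SVP moves the barrier, counted from the separated molecules, by 1.0 kcal/mol, which counts as about the same, both in electronic energy in the gas phase.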